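Look at the step as drawn: `CC(=O)[C:5]1=[CH:3][C@H:1]2[C:11](=O)[O:10][C@@H:4]1[C:6](C(F)(F)F)=[CH:7]2>>O=[C:11]=[O:10].CC(=O)[c:5]1[cH:4][c:6](C(F)(F)F)[cH:7][cH:1][cH:3]1`. Start with the two carbons that carry the bridge, C1 and C4. C4 holds the bridge oxygen O10, and its ring neighbours are C5, which bears the acetyl group, and C6, which bears the trifluoromethyl group. C1 holds the carbonyl carbon C11, and its ring neighbours C3 and C7 each carry a hydrogen. The ring of carbons has six members: C1, C3, C5, C4, C6 and C7. What has to happen? C1-C11 and C4-O10 break, O10 and C11 leave as carbon dioxide, and the six ring carbons end up as a benzene ring.

As drawn, from left to right, this step is a retro-Diels-Alder loss of carbon dioxide from the bicyclic adduct of a 2-pyrone and an alkyne.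

What should this cost? The forecaster reasoned that two bridge bonds would be traded for the benzene ring and for carbon dioxide. It expected a strongly exothermic reaction energy from that trade. The forecaster reasoned that the bridge would have to lengthen and the ring would have to flatten on the way up, and it expected a facile step with a barrier all the same.

So how high is the climb? Energies are given in electronic energy at ωB97M-V/def2-TZVP//B3LYP-D3(BJ)/def2-SVP in the gas phase, unless something else is named, and a barrier is counted from the reactant at its lowest located minimum. The calculation gives a barrier in electronic energy above the reactant at its lowest located minimum at ωB97M-V/def2-TZVP//B3LYP-D3(BJ)/def2-SVP in the gas phase that comes to 20.8 kcal/mol. The blind forecast of 22.0 kcal/mol for the barrier in electronic energy above the reactant at its lowest located minimum at ωB97M-V/def2-TZVP//B3LYP-D3(BJ)/def2-SVP in the gas phase came out 1.2 kcal/mol too high, which counts as a hit.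

Now walk through the kinds of energy. Begin with zero-point energy, the vibrational energy that every molecule keeps even in its lowest state. That term brings you to a barrier in electronic energy with zero-point energy above the reactant at its lowest located minimum at ωB97M-V/def2-TZVP//B3LYP-D3(BJ)/def2-SVP in the gas phase that comes to 18.9 kcal/mol. Next in line you meet a barrier in enthalpy above the reactant at its lowest located minimum at ωB97M-V/def2-TZVP//B3LYP-D3(BJ)/def2-SVP in the gas phase that comes to 19.0 kcal/mol. Then comes a barrier in free energy (harmonic, 1 atm) above the reactant at its lowest located minimum at ωB97M-V/def2-TZVP//B3LYP-D3(BJ)/def2-SVP in the gas phase that comes to 18.7 kcal/mol. And the low modes? Their treatment yields a barrier in free energy (low modes after Grimme, 1 atm) above the reactant at its lowest located minimum at ωB97M-V/def2-TZVP//B3LYP-D3(BJ)/def2-SVP in the gas phase that comes to 18.7 kcal/mol. What about the standard state? With that last change you arrive at a barrier in free energy (low modes after Grimme, 1 M) above the reactant at its lowest located minimum at ωB97M-V/def2-TZVP//B3LYP-D3(BJ)/def2-SVP in the gas phase that comes to 18.7 kcal/mol.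

Where does the count start? The path has a starting point of its own, and from it you read a barrier in electronic energy above the minimum at the reactant end of the path at ωB97M-V/def2-TZVP//B3LYP-D3(BJ)/def2-SVP in the gas phase that comes to 19.1 kcal/mol.

Where does the step lead? The path ends with a reaction energy in electronic energy between the minima at the two ends of the path at ωB97M-V/def2-TZVP//B3LYP-D3(BJ)/def2-SVP in the gas phase that comes to -49.0 kcal/mol. The geometry method has a reaction energy in electronic energy between the minima at the two ends of the path at B3LYP-D3(BJ)/def2-SVP in the gas phase that comes to -54.2 kcal/mol. The separated products show a reaction energy in electronic energy between the separate, relaxed molecules of the two sides at ωB97M-V/def2-TZVP//B3LYP-D3(BJ)/def2-SVP in the gas phase that comes to -43.6 kcal/mol. The blind forecast of -55.0 kcal/mol for the reaction energy in electronic energy between the separate, relaxed molecules of the two sides at ωB97M-V/def2-TZVP//B3LYP-D3(BJ)/def2-SVP in the gas phase came out 11.4 kcal/mol too low.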